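`CC(=O)[N-:8][N+:5](C)=[CH2:1].c1cc(C[C:2]#[CH:4])co1`

How high is the barrier for this step, and how much does that number depend on the level of theory?

The bonds to be made are C1-C2 and N8-C4, as the drawn step shows: `CC(=O)[N-:8][N+:5](C)=[CH2:1].c1cc(C[C:2]#[CH:4])co1>>CC(=O)[N:8]1[N:5](C)[CH2:1][C:2](Cc2ccoc2)=[CH:4]1`. No link between atoms is lost outright: C1-N5 drops to a single bond, and C2-C4 drops to a double bond. Look at the left side. N8 carries the negative charge and N5 the positive one, and C1 is the methylene end on N5. In the alkyne, C4 is the end that bears hydrogen, and C2 bears the carbon link to the furan ring. The product `CC(=O)N1C=C(Cc2ccoc2)CN1C` holds a new five-membered ring.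

The step drawn here, read from left to right, is a 1,3-dipolar cycloaddition of an azomethine imine to an alkyne.

The saddle point and the minima on both sides were optimised at B3LYP-D3(BJ)/def2-SVP, in the gas phase. Every other level here is a single point on those geometries. That leaves two open questions. What does each change of level do to the barrier? And how high is the barrier at each level?

Unless something else is named, barriers are counted from the separated molecules and given in electronic energy, in the gas phase, at B3LYP-D3(BJ)/def2-SVP.

Start with a change of basis set alone: in electronic energy in the gas phase, the change from B3LYP-D3(BJ)/def2-SVP to B3LYP-D3(BJ)/6-31G(d)//B3LYP-D3(BJ)/def2-SVP moves the barrier, counted from the separated molecules, by 0.9 kcal/mol: the two values count as about the same. Now keep the basis set of the geometry's own level and change the functional: in electronic energy in the gas phase, the change from B3LYP-D3(BJ)/def2-SVP to B3LYP/def2-SVP//B3LYP-D3(BJ)/def2-SVP raises the barrier, counted from the separated molecules, by 9.9 kcal/mol. Finally, change both names at once: in electronic energy in the gas phase, the change from B3LYP-D3(BJ)/def2-SVP to B3LYP/6-31G(d)//B3LYP-D3(BJ)/def2-SVP raises the barrier, counted from the separated molecules, by 9.0 kcal/mol.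

Now for the barriers themselves, in the same order. The geometry's own level gives the step a 5.4 kcal/mol barrier in electronic energy above the separated molecules at B3LYP-D3(BJ)/def2-SVP in the gas phase. The single point with the new basis set gives a 4.5 kcal/mol barrier in electronic energy above the separated molecules at B3LYP-D3(BJ)/6-31G(d)//B3LYP-D3(BJ)/def2-SVP in the gas phase. With the functional changed, the step has a 15.3 kcal/mol barrier in electronic energy above the separated molecules at B3LYP/def2-SVP//B3LYP-D3(BJ)/def2-SVP in the gas phase. With both changed, the calculation arrives at a 14.4 kcal/mol barrier in electronic energy above the separated molecules at B3LYP/6-31G(d)//B3LYP-D3(BJ)/def2-SVP in the gas phase.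

What about the whole step, from the two molecules on the left to the ring on the right? The geometry's own level gives a -66.6 kcal/mol reaction energy in electronic energy between the separate, relaxed molecules of the two sides at B3LYP-D3(BJ)/def2-SVP in the gas phase. The next single point gives a -66.8 kcal/mol reaction energy in electronic energy between the separate, relaxed molecules of the two sides at B3LYP-D3(BJ)/6-31G(d)//B3LYP-D3(BJ)/def2-SVP in the gas phase. The third level comes to a -58.2 kcal/mol reaction energy in electronic energy between the separate, relaxed molecules of the two sides at B3LYP/def2-SVP//B3LYP-D3(BJ)/def2-SVP in the gas phase. The fourth level comes to a -58.4 kcal/mol reaction energy in electronic energy between the separate, relaxed molecules of the two sides at B3LYP/6-31G(d)//B3LYP-D3(BJ)/def2-SVP in the gas phase.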